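`C1CC1N1[CH2:1][CH:4]=[CH:7][CH2:9]1`

I start with what the drawing tells me. The ring has five atoms: one nitrogen and four carbons. A cyclopropyl group sits on the nitrogen, and that three-membered ring carries no label, so nothing in it is drawn as changing. On either side of the nitrogen stands a methylene carbon, C1 on one side and C9 on the other. Each of these two carbons has two hydrogens, and I name one on each after its carbon: H1 on C1, H9 on C9. Each also has a neighbour in the double bond of the ring, C4 next to C1 and C7 next to C9. The two hydrogens in question therefore stand on carbons bonded to the nitrogen and to an alkene carbon.

The reaction as drawn is `C1CC1N1[CH2:1][CH:4]=[CH:7][CH2:9]1>>C1CC1n1[cH:1][cH:4][cH:7][cH:9]1.[H][H]`. As drawn, from left to right, this step is a loss of dihydrogen from a five-membered ring (a 1,4-elimination across the ring).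

The drawing says which bonds have to change. H1-C1 and C9-H9 break, and H1-H9 forms, so one molecule of dihydrogen leaves and the ring keeps all five of its atoms. In the ring as drawn on the right, C4-C7 drops to a single bond, C1-C4 rises to a double bond, and C7-C9 rises to a double bond. What the drawing cannot give me is the energy and the timing, and those are what I want before I plan around this ring.

For the numbers that come now, unless something else is named, barriers are counted from the minimum at the reactant end of the path and given in electronic energy, in the gas phase, at B3LYP-D3(BJ)/def2-SVP. For the bonds, the bond orders are of Wiberg's kind, in the IAO basis and the charges are IAO charges.

Where on the path does the transition state lie? 35% of the stretch of the path in which the bonds change lies before the transition state. At that point, look at H1 and H9 and the carbons that hold them, C1 and C9. 35% into the stretch of the path in which the bonds change, the electronic energy at B3LYP-D3(BJ)/def2-SVP in the gas phase stands at 46.5 kcal/mol above the minimum at the reactant end of the path; H1-H9 is 1.11 Å long (bond order 0.39), H1-C1 is 1.50 Å long (0.48), C9-H9 is 1.50 Å long (0.48).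

How high is the barrier? The calculation gives a barrier that comes to 46.5 kcal/mol above the minimum at the reactant end of the path, in electronic energy at B3LYP-D3(BJ)/def2-SVP in the gas phase. Beside it stands a barrier that comes to 48.8 kcal/mol above the minimum at the reactant end of the path, in electronic energy at ωB97M-V/def2-TZVP//B3LYP-D3(BJ)/def2-SVP in the gas phase.

And going by the bond orders, how far along is the transition state? Early or late is judged here by the bond orders: on average the three forming and breaking bonds have come 45% of their way at the transition state (early under 40%, late over 60%), which makes it central; the place on the way, in per cent of the stretch, is a second measure.

Do C9-H9 and H1-C1 change one after the other, or at the same time? Along the path C9-H9 and H1-C1 change together. And at the transition state, is either of the two further on? C9-H9 and H1-C1 are about equally far along at the transition state.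

Then look again at H1-H9, H1-C1 and C9-H9. 77% into the stretch of the path in which the bonds change, the electronic energy at B3LYP-D3(BJ)/def2-SVP in the gas phase stands at 25.8 kcal/mol above the minimum at the reactant end of the path; H1-H9 is 0.78 Å long (bond order 0.87), H1-C1 is 1.93 Å long (0.09), C9-H9 is 1.93 Å long (0.09). The path goes on beyond the point at 77% of that stretch: the energy there is still 22.3 kcal/mol above the minimum at the product end of the path. In the calculation the step has a reaction energy of 3.5 kcal/mol between the minima at the two ends of the path, in electronic energy at B3LYP-D3(BJ)/def2-SVP in the gas phase.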